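The forecaster had the drawn structures, the bonds that change, the level, the medium and what was asked. It had no number of the calculation. The reaction in front of it was `COC(=O)C[N+:4](=[CH2:8])[O-:1].CC(=O)N[CH:2]=[CH2:3]>>COC(=O)C[N:4]1[CH2:8][C@@H:2](NC(C)=O)[CH2:3][O:1]1`.

The step drawn here, read from left to right, is a 1,3-dipolar cycloaddition of a nitrone to an alkene.

Partner A is `[CH2:8]=[N+:4]([O-:1])CC(=O)OC`, which bears O1, N4 and C8, and partner B is `[CH2:3]=[CH:2]NC(C)=O`, which bears C2 and C3.

What do the structures show? In partner A, N4 carries O1, the methylene end C8 and an arm that ends in the ester group, and the formal charges stand on N4 and O1. In partner B, C2 carries the acetamido group through its nitrogen, and C3 is the terminal methylene end. Two bonds form, C8-C2 and O1-C3, and these close a five-membered ring of N4, C8, C2, C3 and O1. C8-N4 drops to a single bond, and C2-C3 drops to a single bond.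

How high should the barrier be? The forecaster expected the unsubstituted C8 and the pull of the ester group on the nitrone to lower it. It reasoned that mismatched orbital coefficients would push the other way.

How long should the two forming bonds be at the saddle point? The forecaster reasoned that the acetamido nitrogen would push density onto C3. It expected the electronegative O1 to bond to that carbon, with O1-C3 the shorter forming bond. C8-C2 was expected to be the longer one, since C2 would be the less nucleophilic end and would carry the acetamido group.

Where should the saddle point stand between reactants and product? The forecaster expected it roughly midway, with both bonds forming in one transition state.

The lengths come first from the calculation. The optimised structure has C8-C2 at 2.15 Å at the transition state. The forecast of 2.30 Å for C8-C2 proved 0.15 Å too long, which counts as a hit. On the carbon-oxygen side stands O1-C3 at 2.06 Å. The forecast of 2.15 Å for O1-C3 proved 0.09 Å too long, which counts as a hit. For scale, the ring of the product has C8-C2 at 1.55 Å at the product end of the path and O1-C3 at 1.44 Å.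

How far have the bonds come at that point? The bond orders are of Wiberg's kind, in the IAO basis and the charges are IAO charges, at B3LYP-D3(BJ)/def2-SVP. The forming bonds stand at a C8-C2 bond order of 0.42 at the transition state and an O1-C3 bond order of 0.40. Within the partners, the calculation has a C8-N4 bond order of 1.34, a C2-C3 bond order of 1.46 and an N4-O1 bond order of 1.21. C8-C2 has covered 43% of the way to its product bond order, and O1-C3 has covered 42% of the way to its product bond order. On average the two forming bonds stand at 42% of their change in bond order, with a synchronicity of 0.99 at the transition state. At the transition state, C8-C2 and O1-C3 are about equally far along. Concerning the place of the saddle point on the path, the blind forecast that the transition state would be central holds: the saddle point is central.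

What does it take to bring the two partners to that structure? Unless the sentence names something else, read every energy as electronic energy at ωB97M-V/def2-TZVP on geometries from B3LYP-D3(BJ)/def2-SVP in the gas phase and every barrier as measured from the complex of the two partners. The transition state computed for this step is the exo one; the endo one lies lower in energy. Reshaping each partner is the first item. The electronic distortion energy of partner B at B3LYP-D3(BJ)/def2-SVP in the gas phase, 11.3 kcal/mol, is smaller than that of partner A, 19.6 kcal/mol. The partners also act on each other at that point. The 19.6 kcal/mol of electronic energy to distort partner A, the 11.3 kcal/mol of electronic energy to distort partner B and the electronic interaction energy of -23.1 kcal/mol between them add up to the barrier of 7.8 kcal/mol in electronic energy above the separated molecules at B3LYP-D3(BJ)/def2-SVP in the gas phase.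

What does the step give back, and how high is the climb from the complex? Ring closure brings a -27.0 kcal/mol reaction energy at ωB97M-V/def2-TZVP//B3LYP-D3(BJ)/def2-SVP in the gas phase, in electronic energy, between the minima at the two ends of the path. The last question is the height of the climb. The calculation gives a barrier of 19.3 kcal/mol at ωB97M-V/def2-TZVP//B3LYP-D3(BJ)/def2-SVP in the gas phase, in electronic energy, above the complex of the two partners. The blind forecast of 15.5 kcal/mol for the barrier in electronic energy above the complex of the two partners at ωB97M-V/def2-TZVP//B3LYP-D3(BJ)/def2-SVP in the gas phase proved 3.8 kcal/mol too low.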